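Let us put `[H]/N=[C:2](\[NH:6]O)[NH:1][CH:7]=C` on the board and read it as drawn. C2 is the central carbon, and it carries three nitrogens: an imine nitrogen with its hydrogen, N6, and N1. N6 bears a hydroxyl group and one hydrogen. N1 bears one hydrogen and the vinyl group, and C7 is the vinyl carbon attached to it, with the terminal methylene end on its other side.

The products are `C=[CH:7][NH:6]O` and `N=[C:2]=[NH:1]`. In the one, C7 sits on N6, with the hydroxyl group still on that nitrogen. In the other, C2 keeps N1 and the imine nitrogen and nothing else. So the vinyl group changes its nitrogen and the molecule comes apart. In bonds: N6-C7 forms, N1-C7 breaks, N6-C2 breaks. The reacting atoms are N1, C2, N6 and C7, and at the transition state they form a ring of four atoms.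

What do we want to know? How high is the barrier for such a four-membered arrangement? Where on the path does the transition state lie? And of the bonds that change, does the cleavage at C2 go along with the move of the vinyl carbon, or does it have its own timing?

Two conventions, so that we all read the same thing. On the bonds, by bond order is meant the Wiberg bond order in the IAO basis. On the energies, energies are given in electronic energy at B3LYP-D3(BJ)/def2-SVP in the gas phase, unless something else is named, and a barrier is counted from the minimum at the reactant end of the path.

Now we walk along the path from the reactant end. At our opening stop we look at the distance from C7 across to N6, and at the two bonds of the reactant that are to go. In the calculation, 25% into the stretch of the path in which the bonds change, the electronic energy at B3LYP-D3(BJ)/def2-SVP in the gas phase stands at 28.6 kcal/mol above the minimum at the reactant end of the path; N6-C7 is 2.32 Å long (bond order 0.05), N1-C7 is 1.44 Å long (1.00), N6-C2 is 1.43 Å long (0.99).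

Next we ask for the top of the profile and its place. As computed, the transition state lies at 57% of the stretch of the path in which the bonds change. For the height, the path has a barrier in electronic energy above the minimum at the reactant end of the path at B3LYP-D3(BJ)/def2-SVP in the gas phase that comes to 75.5 kcal/mol. A single-point energy on the same geometries yields a barrier in electronic energy above the minimum at the reactant end of the path at ωB97M-V/def2-TZVP//B3LYP-D3(BJ)/def2-SVP in the gas phase that comes to 74.3 kcal/mol.

Beyond the top, the thing to look at is C7 again: to which nitrogen does it now belong? And what holds N6 to C2 at that stage? On the product side of the saddle point, 75% into the stretch of the path in which the bonds change, the electronic energy at B3LYP-D3(BJ)/def2-SVP in the gas phase stands at 54.5 kcal/mol above the minimum at the reactant end of the path; N6-C7 is 1.46 Å long (bond order 0.96), N1-C7 is 2.28 Å long (0.08), N6-C2 is 1.68 Å long (0.59).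

That leaves the question of timing for the bond at C2, set against the new bond to the vinyl carbon. To locate each of them on the path we ask where its change is midway. For the new bond, N6-C7 reaches half of its change at 54% of the stretch of the path in which the bonds change. For the bond between the hydroxyl-bearing nitrogen and the central carbon, N6-C2 reaches half of its change at 79% of that stretch. As for the sequence, along the path N6-C2 lags behind N6-C7.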